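`C[C:6]1=[C:3](c2ccccc2)[C@@H:1]2CC[C@H:9]1[C:8]2=[O:5]>>C[C:6]1=[CH:9]CC[CH:1]=[C:3]1c1ccccc1.[C-:8]#[O+:5]`

`C[C:6]1=[C:3](C(F)(F)F)[C@H:1]2CC[C@@H:9]1[C:8]2=[O:5]>>C[C:6]1=[CH:9]CC[CH:1]=[C:3]1C(F)(F)F.[C-:8]#[O+:5]`

Taken from left to right as drawn, the one reaction is a cheletropic loss of carbon monoxide from a cyclic ketone to a diene and so is the other.

Both reactions share one carbon framework and one set of labels. The left-hand side of each holds a single bridged bicyclic ketone, in which three bridges link the bridgehead atoms C1 and C9: the carbonyl carbon C8 with its oxygen O5, a chain of two methylene groups, and the pair C3 and C6, joined by a double bond and with a methyl group on C6. The right-hand side of each holds two molecules: carbon monoxide, made up of C8 and O5, and a six-membered ring of C1, C3, C6, C9 and the two methylene groups, with the diene running from C1 through C3 and C6 to C9. The bonds C1-C8 and C9-C8 break, and C8 has no bond to the ring on the right-hand side. C1-C3 rises to a double bond, and so does C6-C9. C3-C6 drops to a single bond. C8-O5 rises to a triple bond. The one changed group stands on C3: a phenyl group in the phenyl member, a trifluoromethyl group in the trifluoromethyl member. On the left-hand side, that group is on an atom whose bonds change, and C3 is bonded to C1, one of the two carbon atoms bonded to C8. On the right-hand side, it is on the same atom, an inner carbon of the diene.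

Right-hand side less left-hand side, taken between the separate, relaxed molecules of the two sides: that is either member's reaction energy; neither the kind of energy nor the medium changes: each number is an electronic reaction energy in the gas phase; which member has the lower, that is the more negative, reaction energy is said only for differences above 1.0 kcal/mol; at neither level is a structure relaxed again: reactants and products stand as optimised at B3LYP-D3(BJ)/def2-SVP.

The phenyl member has a reaction energy of 14.2 kcal/mol at B3LYP-D3(BJ)/def2-SVP, the trifluoromethyl member one of 11.4 kcal/mol; the difference comes to 2.8 kcal/mol, and the lower value belongs to the trifluoromethyl member.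

The reaction energies at ωB97M-V/def2-TZVP are 10.3 kcal/mol (the phenyl member) and 7.9 kcal/mol (the trifluoromethyl member); the difference comes to 2.4 kcal/mol, and the lower value belongs to the trifluoromethyl member.

Run the trifluoromethyl member's reaction forwards and the phenyl member's backwards, on paper: the energy of that exchange is the trifluoromethyl member's reaction energy less the phenyl member's.

The shifts from B3LYP-D3(BJ)/def2-SVP to ωB97M-V/def2-TZVP are -3.9 kcal/mol (the phenyl member) and -3.5 kcal/mol (the trifluoromethyl member): the difference goes from -2.8 kcal/mol to -2.4 kcal/mol, a change of 0.4 kcal/mol.

In this class, where 320 pairs of 264 reactions are counted, a reaction energy shifts by 4.5 kcal/mol in the median, a difference by 0.5 kcal/mol (sizes only); eight in ten differences change by 1.1 kcal/mol at most; 192 pairs can be ranked at B3LYP-D3(BJ)/def2-SVP, and at ωB97M-V/def2-TZVP the ranking is unchanged in 148, reversed in none and lost, as too close, in 44; this pair was itself counted.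

In the case of one more pair from this class, take the difference as it stands at B3LYP-D3(BJ)/def2-SVP and use that value at ωB97M-V/def2-TZVP: eight pairs out of ten stay within 1.1 kcal/mol; the lower member stays the lower in 148 of 192 pairs that can be ranked; the 0.5 kcal/mol of a difference compares with 4.5 kcal/mol for a reaction energy on its own: at least double; agreement between the two settings is counted; the accuracy of either level is a separate matter.

In this pair the difference changes by 0.4 kcal/mol, within the rule's 1.1 kcal/mol; the ranking is the same both times: the trifluoromethyl member lies lower at B3LYP-D3(BJ)/def2-SVP and at ωB97M-V/def2-TZVP.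

How often such an estimate holds was counted on some computed cases of the class; for further cases it may hold less often.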